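`CN1CCN(C(=O)c2ccc(-c3[nH]c4nc[n:8][c:1](-[c:3]5[c:4]([CH3:9])c(NC(=O)c6ccc(C(C)(C)C)cc6)cc[cH:7]5)[c:5]4[cH:6]3)cc2)CC1`

You asked how the two rings in this molecule get past each other, and the answer starts with what flanks the bond C3-C1 in `CN1CCN(C(=O)c2ccc(-c3[nH]c4nc[n:8][c:1](-[c:3]5[c:4]([CH3:9])c(NC(=O)c6ccc(C(C)(C)C)cc6)cc[cH:7]5)[c:5]4[cH:6]3)cc2)CC1`. Around C3-C1, C7 bears a hydrogen, C4 bears a methyl group, N8 is bare and C5 belongs to a fused ring. C3 sits in a benzene ring, and the carbon next to C4 on that ring carries an amide nitrogen, which leads on to a benzoyl group ending in a tert-butyl group. C1 sits in the pyrimidine ring of a fused pair. The partner ring is a pyrrole: the carbon beside C5 holds H6, and the carbon beside the ring nitrogen carries a phenyl ring with a methylpiperazine amide. Those long arms ride along at the outer ends of the two halves, while the atoms flanking the bond do the meeting. What happens here is a rotation about the bond that joins two aromatic rings, through the plane. Which atoms meet on each edge of that form? How near does H9 of the methyl group come to N8, and what faces it on the other edge? How far do the ring planes swing, and does C3-C1 stretch on the way? What does the turn cost, and does the end sit level with the start? A neural network potential named OrbMol v2 gave both geometries and energies. Begin with the pairing of the edges. In the flat form C4 lines up with N8, and C7 with C5. The path followed here uses that pairing alone. A second flat form, C4 beside C5, was left out. Now follow the shape through the three points. The angle between the two ring planes moves from about 50° through 3° in the transition structure to about 50°. At the saddle point the torsion angle C4-C3-C1-C5 comes to -176°. Then read the two edges in turn. At the saddle point, where C4 meets N8, H9···N8 is down to 2.30 Å. On the edge where C7 faces C5, the closest contact at the transition state is H7···H6 at 1.80 Å. The bond itself and the angle at its end complete the geometry. At the transition state C3-C1 stands at 1.50 Å; it is 1.49 Å in the first minimum and 1.49 Å in the second minimum. In the first minimum the angle C4-C3-C1 is 122°, at the saddle point 124°, in the second minimum 122°. The potential aims to copy ωB97M-V/def2-TZVPD. With the shape in hand, turn to the cost. The zero is the starting form, in gas-phase electronic energy, where nothing else is named. The turn requires a climb of 8.0 kcal/mol in electronic energy to the saddle point, alongside a free energy barrier of 9.0 kcal/mol at 298 K (Grimme's treatment of low modes). The path started from one starting conformer. That leaves the two ends of the path. The end lies at 0.0 kcal/mol in electronic energy against the start, which counts as level. In free energy at 298 K, the end minus the start is 0.2 kcal/mol.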